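Two methoxy groups sit at the centre of the reaction `CO[C:4]1=[C:5](OC)[C@@H:3](C(F)F)[C:6]1=O>>CO[C:4](/[C:5](OC)=[CH:3]\C(F)F)=[C:6]=O`: one on C4 and one on C5, the two carbons joined by the ring double bond. Next to them stand a carbonyl oxygen on C6 and, on C3, a hydrogen and a difluoromethyl group.

The step drawn here, read from left to right, is an electrocyclic ring opening of a cyclobutenone to a vinylketene.

The reactant `CO[C:4]1=[C:5](OC)[C@@H:3](C(F)F)[C:6]1=O` has a four-membered carbocycle made up of C3, C4, C5 and C6. C6 is the ketone carbon, bonded in the ring to C3 and C4. C3 is the one saturated ring carbon and, as drawn, a stereocentre, bonded in the ring to C5 and C6. The difluoromethyl carbon stands outside the ring and carries two fluorines and a hydrogen.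

One ring bond breaks, C6-C3, the bond between the ketone carbon and the saturated carbon. No bond forms between atoms that were previously unconnected. C6-C4 rises to a double bond. C5-C3 rises to a double bond. C4-C5 drops to a single bond.

The product `CO[C:4](=[C:6]=O)/[C:5](=[CH:3]\C(F)F)OC` is an open chain. C6 now bears two double bonds, one to its oxygen and one to C4, and C4 carries its methoxy group at that end of the new ketene unit. C3 has lost its stereocentre and bears its hydrogen and difluoromethyl group on a new alkene carbon. As drawn, the difluoromethyl group stands cis to C4 across the double bond to C5, which retains its methoxy group.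

The geometries come from B3LYP-D3(BJ)/def2-SVP; the barriers, electronic energies in the gas phase, count from the reactant at its lowest located minimum.

This step's barrier reads 32.2 kcal/mol at M06-2X/def2-TZVP and 32.4 kcal/mol at ωB97M-V/def2-TZVP, a move by +0.2 kcal/mol.

Eight of ten of the 578 steps of its class computed alike show a move between +0.4 kcal/mol and +1.2 kcal/mol, with a median of +0.8 kcal/mol: this step lies under the lower end of that span.

For a next step of this class computed alike: add the class's median to the barrier at M06-2X/def2-TZVP and allow for 0.4 kcal/mol: so near the sum came to the barrier at ωB97M-V/def2-TZVP in eight of ten or more of these steps.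

This step's own sum, 33.0 kcal/mol, misses its barrier at ωB97M-V/def2-TZVP by 0.6 kcal/mol: more than the allowance.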